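`COC(OC)[CH2:7][OH:3].C/[CH:5]=[N:8]/C>>COC(OC)[CH:7]=[O:3].C[CH2:5][NH:8]C`

`Fc1ccccc1[CH2:7][OH:3].C/[CH:5]=[N:8]/C>>Fc1ccccc1[CH:7]=[O:3].C[CH2:5][NH:8]C`

The pair shown is made of two reactions of a single class: each time, from left to right as drawn, an uncatalysed transfer of two hydrogens from an alcohol to an imine.

One group separates the two reactions: the substituent on C7, which is dimethoxymethyl in the dimethoxymethyl member and 2-fluorophenyl in the 2-fluorophenyl member. The left-hand side of each reaction holds two molecules, an alcohol and an imine. In the alcohol, C7 bears the varied group and H7, and the hydroxyl oxygen O3 on C7 carries H3. The imine has a double bond between C5 and N8, with a methyl group on each of these two atoms. The right-hand side holds an aldehyde and a secondary amine, the amine having an ethyl group and a methyl group on N8. Two bonds stand on the right-hand side that are absent on the left, H7-C5 and H3-N8, while H7-C7 and O3-H3 are gone. C7-O3 rises to a double bond, and C5-N8 drops to a single bond. On both sides the varied group is attached directly to C7. In the dimethoxymethyl member, the carbon bonded to C7 bears two methoxy groups; in the 2-fluorophenyl member, a ring carbon is bonded to C7, and the fluorine stands on the neighbouring ring carbon. C5 and N8 lie in a separate molecule from the varied group on each side.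

Lower means further towards the negative; at 1.0 kcal/mol or less apart, two reaction energies are too close to call; the four reaction energies are electronic energies, computed for the gas phase; the four numbers rest on the structures optimised at B3LYP-D3(BJ)/def2-SVP; a reaction energy is, for both members, the difference between the separate, relaxed molecules of the two sides, left-hand side subtracted from right-hand side. For the reaction energy at B3LYP/def2-SVP the calculation returns 1.2 kcal/mol for the dimethoxymethyl member and -7.4 kcal/mol for the 2-fluorophenyl member; the difference comes to 8.6 kcal/mol, and the lower value belongs to the 2-fluorophenyl member. The reaction energies at B3LYP-D3(BJ)/def2-SVP are 1.4 kcal/mol (the dimethoxymethyl member) and -7.5 kcal/mol (the 2-fluorophenyl member); the 2-fluorophenyl member's reaction energy is the lower of the two, by 8.9 kcal/mol. On paper, the 2-fluorophenyl member's reaction forwards and the dimethoxymethyl member's backwards add up to an exchange, whose energy is the 2-fluorophenyl member's reaction energy less the dimethoxymethyl member's. On going from B3LYP/def2-SVP to B3LYP-D3(BJ)/def2-SVP the reaction energy of the dimethoxymethyl member shifts by +0.2 kcal/mol, the one of the 2-fluorophenyl member by -0.1 kcal/mol; the difference between the two changes by 0.3 kcal/mol, from -8.6 kcal/mol to -8.9 kcal/mol. Within the class (169 counted pairs from 157 reactions), 0.2 kcal/mol is the median size of a difference's change, 0.5 kcal/mol that of a reaction energy's shift; in eight pairs out of ten the change is 0.6 kcal/mol or less; a lower member can be named at B3LYP/def2-SVP in 117 pairs: at B3LYP-D3(BJ)/def2-SVP the same member is lower in 109, the other in none, and the call is too close in 8; the pairs counted for the class include this pair. On a further pair from this class, the difference at B3LYP/def2-SVP serves as the estimate at B3LYP-D3(BJ)/def2-SVP, to within 0.6 kcal/mol eight times out of ten; of the 117 ranked pairs the ranking survives in 109; one reaction energy alone shifts by 0.5 kcal/mol in the median, at least double the 0.2 kcal/mol of a difference; the 0.6 kcal/mol reflects how the differences scatter, not how accurate either level is. In this pair the difference changes by 0.3 kcal/mol, within the rule's 0.6 kcal/mol; and the 2-fluorophenyl member keeps the lower reaction energy from B3LYP/def2-SVP to B3LYP-D3(BJ)/def2-SVP.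

How often such an estimate holds was counted on some computed cases of the class; for further cases it may hold less often.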